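`CC[C@@:6]1(c2ccccc2F)[CH2:7][C:3](=O)[O:8]1`

Student: If the group on C6 of this lactone is a 2-fluorophenyl ring in one case and a cyclopentyl ring in the other, what happens to the barrier for losing carbon dioxide?

Tutor: Let us begin with what is drawn. The two molecules are `CC[C@@:6]1(c2ccccc2F)[CH2:7][C:3](=O)[O:8]1` and `CC[C@@:6]1(C2CCCC2)[CH2:7][C:3](=O)[O:8]1`. Each is a four-membered lactone. C6 carries an ethyl group and the varied group, and it is bonded to C7 and O8. C7 is a methylene carbon joined to C3, the carbonyl carbon, and C3 is bonded to O8. The 2-fluorophenyl group brings an aryl ring with fluorine on the carbon next to the point of attachment, while the cyclopentyl group brings a saturated five-membered ring. Everything else in the two molecules is the same.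

In the reaction, C7-C3 breaks and C6-O8 breaks. C7-C6 rises to a double bond, and O8-C3 rises to a double bond. The products are carbon dioxide and an alkene, `[CH2:7]=[C:6](CC)c1ccccc1F` in one case and `[CH2:7]=[C:6](CC)C1CCCC1` in the other. The group that was changed stands directly on C6, an atom that loses a bond.

Now consider what a forecaster made of these structures. The forecaster pictured C6-O8 as running ahead of C7-C3 at the transition state. The forecaster reasoned that C6 would then carry a good deal of positive charge. A group on C6 that could stabilize such a charge should lower the barrier. The forecaster thought cyclopentyl would offer no π system. The forecaster judged that the aryl ring would delocalize the charge and would conjugate with the forming double bond. It expected the ortho fluorine to weaken that help only modestly. The forecaster concluded that the 2-fluorophenyl member would have the lower barrier and guessed a gap between the two.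

For the energies that come now, the level is ωB97M-V/def2-TZVP//B3LYP-D3(BJ)/def2-SVP in the gas phase and the energies are given in electronic energy, unless something else is named; a barrier is counted from the reactant at its lowest located minimum. The blind forecast that the 2-fluorophenyl member would have the lower barrier does not hold: the barrier in electronic energy above the reactant at its lowest located minimum at ωB97M-V/def2-TZVP//B3LYP-D3(BJ)/def2-SVP in the gas phase for the 2-fluorophenyl member, 40.7 kcal/mol, is higher than that for the cyclopentyl member, 36.6 kcal/mol. The barrier in electronic energy above the reactant at its lowest located minimum at ωB97M-V/def2-TZVP//B3LYP-D3(BJ)/def2-SVP in the gas phase of the 2-fluorophenyl member lies 4.1 kcal/mol above that of the cyclopentyl member. On the gap itself: the blind forecast of 4.0 kcal/mol for the gap by which the 2-fluorophenyl member would lie below the other, both barriers taken in electronic energy above the reactant at its lowest located minimum at ωB97M-V/def2-TZVP//B3LYP-D3(BJ)/def2-SVP in the gas phase, came out 8.1 kcal/mol too large.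

Now we can look at each member's transition state. By bond order is meant the Wiberg bond order in the IAO basis, by charge the IAO charge, at B3LYP-D3(BJ)/def2-SVP. The bond to ask about at the changed carbon is C6-O8, and its partner in the ring is C7-C3. C6-O8 is further along than C7-C3 at the transition state of the 2-fluorophenyl member, and C6-O8 is further along than C7-C3 at the transition state of the cyclopentyl member. Next, take the changed carbon itself. The calculation assigns a charge of 0.25 e on C6 at the transition state of the 2-fluorophenyl member, beside a charge of 0.27 e on C6 at the transition state of the cyclopentyl member. Then come the remaining distances and charges: the two members are about the same in the C7-C3 distance, the C6-O8 distance, the charge on C7, the charge on O8 and the charge on C3, all at the transition state. As for the position along the path, the transition state is central in both members.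

The step ends in the separate alkene and carbon dioxide, and the reaction energy in electronic energy between the separate, relaxed molecules of the two sides at ωB97M-V/def2-TZVP//B3LYP-D3(BJ)/def2-SVP in the gas phase for the 2-fluorophenyl member, -5.0 kcal/mol, is lower than that for the cyclopentyl member, -3.7 kcal/mol.

One pair of numbers remains, from the method that produced the geometries. The barrier in electronic energy above the reactant at its lowest located minimum at B3LYP-D3(BJ)/def2-SVP in the gas phase for the 2-fluorophenyl member, 35.1 kcal/mol, is higher than that for the cyclopentyl member, 31.9 kcal/mol.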